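`N#Cc1ccc([C:9](c2ccc(C#N)cc2)=[O+:7][O-:2])cc1.[OH2:6]`

The bonds at issue, C9-O6, O2-H6 and O6-H6, are those of the labelled reaction `N#Cc1ccc([C:9](c2ccc(C#N)cc2)=[O+:7][O-:2])cc1.[OH2:6]>>N#Cc1ccc([C:9](c2ccc(C#N)cc2)([O:7][OH:2])[OH:6])cc1`. The step drawn here, read from left to right, is a gas-phase addition of the O-H bond of a single water or alcohol molecule across a carbonyl oxide. The left side holds two molecules. One is a carbonyl oxide in which the central carbon C9 is doubly bonded to O7, and O7 is singly bonded to the terminal oxygen O2; O7 carries the formal positive charge and O2 the formal negative charge. The other is a water molecule, with O6 bonded to H6 and to one further hydrogen atom. Read from these structures, C9-O6 forms and O2-H6 forms, while O6-H6 breaks. Two bonds therefore form and one breaks: H6 passes from O6 to O2, and O6 attaches to C9. C9-O7 drops to a single bond in the same step. The link between O7 and O2 is drawn single on both sides and stays in place.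

Beyond the reacting atoms, C9 bears two aryl groups. Each is a benzene ring attached directly to C9, and each ring carries a cyano group at the position para to that attachment. The two aryl groups are alike as drawn. C9 carries no hydrogen atom. On the left C9 has three neighbours, O7 and one ring carbon from each aryl group; on the right it has four, with O6 as the added neighbour.

In the product, C9 bears a hydroxyl group through O6 and a hydroperoxy group through O7, beside the same two aryl groups. The chain of the hydroperoxy group runs from C9 through O7 and O2 to H6. O6 keeps its other hydrogen atom, which takes no part in the bond changes. The formal charges of the left side are absent from the product as drawn. The three bonds named at the outset are the ones whose progress along the path is at issue.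

Counted from the complex of the two partners, the energies are electronic, at B3LYP-D3(BJ)/def2-SVP in the gas phase; how far a bond has come is measured by the share made of its change in Wiberg bond order from end to end of the path. 8.6 kcal/mol up to the saddle point, -29.3 kcal/mol from end to end of the path. The saddle point has C9-O6 at 2.03 Å (bond order 0.33), O2-H6 at 1.36 Å (bond order 0.34) and O6-H6 at 1.12 Å (bond order 0.55). 33%: so far, on the mean, the three forming and breaking bonds have come at the saddle point; over 79 steps of the class, computed alike, the median is 27%, and the middle eight tenths run from 20% to 32%: this step lies at the upper edge of that span, within a point of its end. Cut in two at their median reaction energy, -31.0 kcal/mol, these steps part so: the more downhill half has its saddle points at a median of 23%, the other half at 29%: in this class the bonds have come less far at the saddle points of the more downhill steps; this step is of the less downhill half. Three classes computed alike, in the order of their median reaction energies, each with that median and with the median of how far the bonds have come at its saddle points: 66 steps of the kind a 1,3-dipolar cycloaddition of a nitrile imine to a carbonyl group: -43.4 kcal/mol, 26%; this step's own class, 79 steps: -31.0 kcal/mol, 27%; 56 steps of the kind a 1,2-shift of silicon from carbon to oxygen in an acylsilane: +31.7 kcal/mol, 53%. Within 7 points of the median of this step's class: there lie eight of ten or more of its steps, and so much a next step of the class has to allow for; less far the more downhill that next step is.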